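`FC(F)[C@H:2]([CH:6]=[CH2:1])[O:7][C:8](C(F)(F)F)=[NH:5]`

The bond to make is N5-C1 and the bond to break is O7-C2, in the step `FC(F)[C@H:2]([CH:6]=[CH2:1])[O:7][C:8](C(F)(F)F)=[NH:5]>>FC(F)/[CH:2]=[CH:6]\[CH2:1][NH:5][C:8](C(F)(F)F)=[O:7]`. The step drawn here, read from left to right, is a [3,3]-sigmatropic rearrangement of an allylic imidate to an amide (the Overman type). On the left stands the imidate `[CH2:1]=[CH:6][C@H:2]([O:7][C:8](=[NH:5])C(F)(F)F)C(F)F`. Its C2 is a drawn stereocentre that carries one hydrogen, a difluoromethyl group, O7 and a vinyl group, whose inner carbon is C6 and whose methylene end is C1. O7 links C2 to C8. C8 bears a trifluoromethyl group and is double-bonded to N5, and N5 carries one hydrogen. On the right stands the amide `[O:7]=[C:8]([NH:5][CH2:1]/[CH:6]=[CH:2]\C(F)F)C(F)(F)F`. Here N5 is bonded to C1, to C8 and to one hydrogen, and C1 is a methylene group between N5 and C6. C8-O7 rises to a double bond, which gives the carbonyl group of the amide, with the trifluoromethyl group on its carbon. N5-C8 drops to a single bond. C2-C6 rises to a double bond and C6-C1 drops to a single bond. C2 is now an alkene carbon with one hydrogen and the difluoromethyl group, and the stereocentre is gone. The new double bond is drawn cis, with C1 and the difluoromethyl group on the same side. The comparison is of electronic energies in the gas phase; a reaction energy is the difference between the reactant and the product, each at its lowest located minimum; one set of geometries, optimised at B3LYP-D3(BJ)/def2-SVP, serves both levels. At B3LYP-D3(BJ)/def2-SVP this step's reaction energy is -18.1 kcal/mol; at B3LYP-D3(BJ)/def2-TZVP it is -17.7 kcal/mol; the shift is +0.4 kcal/mol. In this class, with 279 steps counted, the shift has its median at +1.6 kcal/mol; +0.6 kcal/mol to +2.5 kcal/mol holds eight of ten; among those counted, this step lies under that span. As to a further step of the class, add 1.6 kcal/mol to its reaction energy at B3LYP-D3(BJ)/def2-SVP to estimate the one at B3LYP-D3(BJ)/def2-TZVP, allowing 1.0 kcal/mol, that span's farthest reach from its median; what the margin covers is the shift's spread among the counted steps, not the error of either level. On this step: -18.1 kcal/mol plus 1.6 kcal/mol gives -16.5 kcal/mol; at B3LYP-D3(BJ)/def2-TZVP the calculation gives -17.7 kcal/mol, 1.2 kcal/mol away, outside the margin.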